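`C[B:1](C)[C:9](C)(C)[C:8](C#N)=[O:2]`

A: Start with the reactant as drawn. B1 carries two methyl groups and is bonded to C9. C9 carries two methyl groups of its own and is bonded to C8. C8 is a carbonyl carbon: it holds the double bond to O2 and also bears a cyano group.

B: So C9 has no hydrogen on it, and O2 has no bond to boron in this structure. Where does the boron end up?

A: Here is the whole step: `C[B:1](C)[C:9](C)(C)[C:8](C#N)=[O:2]>>C[B:1](C)[O:2][C:8](C#N)=[C:9](C)C`.

B: Then walk me through the bonds that change.

A: B1-O2 forms and B1-C9 breaks. C8-O2 drops to a single bond, and C9-C8 rises to a double bond. The cyano group stays on C8, and the two methyl groups stay on C9.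

A: As drawn, from left to right, this step is a 1,3-shift of boron from carbon to oxygen in an alpha-boryl ketone.

B: Which level produced the structures?

A: The saddle point and the minima on both sides were optimised at B3LYP-D3(BJ)/def2-SVP. Every other level is a single point on those geometries.

B: That leaves three open questions. How high is the barrier at the geometry's own level? What do the other levels give for this saddle point? And how far does each of them stand from the geometry's own level?

A: Unless something else is named, an energy here is an electronic energy at B3LYP-D3(BJ)/def2-SVP in the gas phase and a barrier is counted from the reactant at its lowest located minimum. For this step the calculation finds a barrier that comes to 14.7 kcal/mol in electronic energy above the reactant at its lowest located minimum at B3LYP-D3(BJ)/def2-SVP in the gas phase.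

B: What about the other levels with the same basis set?

A: The next one brings a barrier that comes to 12.3 kcal/mol in electronic energy above the reactant at its lowest located minimum at PBE0-D3(BJ)/def2-SVP//B3LYP-D3(BJ)/def2-SVP in the gas phase. Beside it stands a barrier that comes to 15.4 kcal/mol in electronic energy above the reactant at its lowest located minimum at ωB97X-D/def2-SVP//B3LYP-D3(BJ)/def2-SVP in the gas phase.

B: And the level with the other basis set?

A: That one yields a barrier that comes to 15.2 kcal/mol in electronic energy above the reactant at its lowest located minimum at ωB97M-V/def2-TZVP//B3LYP-D3(BJ)/def2-SVP in the gas phase.

B: Now the far end of the path. What is the reaction energy at each level, taken in the same order?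

A: The geometry's own level has a -30.2 kcal/mol reaction energy in electronic energy between the reactant and the product, each at its lowest located minimum at B3LYP-D3(BJ)/def2-SVP in the gas phase. Next comes a -29.0 kcal/mol reaction energy in electronic energy between the reactant and the product, each at its lowest located minimum at PBE0-D3(BJ)/def2-SVP//B3LYP-D3(BJ)/def2-SVP in the gas phase. The third entry is a -27.1 kcal/mol reaction energy in electronic energy between the reactant and the product, each at its lowest located minimum at ωB97X-D/def2-SVP//B3LYP-D3(BJ)/def2-SVP in the gas phase. The level with the other basis set closes the series with a -27.5 kcal/mol reaction energy in electronic energy between the reactant and the product, each at its lowest located minimum at ωB97M-V/def2-TZVP//B3LYP-D3(BJ)/def2-SVP in the gas phase.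

B: Back to the barrier, then. How far does each level stand from the geometry's own, and in which direction?

A: From B3LYP-D3(BJ)/def2-SVP to PBE0-D3(BJ)/def2-SVP//B3LYP-D3(BJ)/def2-SVP the barrier, counted from the reactant at its lowest located minimum, falls by 2.4 kcal/mol; both barriers are in electronic energy in the gas phase.

B: And the level beside it, on the same basis set?

A: From B3LYP-D3(BJ)/def2-SVP to ωB97X-D/def2-SVP//B3LYP-D3(BJ)/def2-SVP the barrier, counted from the reactant at its lowest located minimum, moves by 0.7 kcal/mol: the two values count as about the same; both barriers are in electronic energy in the gas phase.

B: Which leaves the other basis set.

A: From B3LYP-D3(BJ)/def2-SVP to ωB97M-V/def2-TZVP//B3LYP-D3(BJ)/def2-SVP the barrier, counted from the reactant at its lowest located minimum, moves by 0.5 kcal/mol: the two values count as about the same; both barriers are in electronic energy in the gas phase.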